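In `O=[C:1]1[CH2:6][CH:3]=[C:9](C2CCC2)[CH2:4][O:5]1>>O=[C:1]=[O:5].C1CC([C:9]([CH:3]=[CH2:6])=[CH2:4])C1`, the groups at the reacting atoms can be read straight from the drawing: a cyclobutyl group sits on C9, an exocyclic carbonyl oxygen sits on C1, and the other reacting carbons carry only hydrogen, two on C6, two on C4 and one on C3. The step drawn here, read from left to right, is a retro-hetero-Diels-Alder loss of carbon dioxide from a 3,6-dihydro-2-pyranone to a diene. The reactant `O=[C:1]1[CH2:6][CH:3]=[C:9](C2CCC2)[CH2:4][O:5]1` is a six-membered cyclic ester. Its ring runs through C1, C6, C3, C9, C4 and O5, and O5 closes it onto C1. C1 is the carbonyl carbon of the ester group, bonded to the ring oxygen O5, to the exocyclic oxygen and to the methylene carbon C6. O5 is the ester oxygen, and its other neighbour is the methylene carbon C4. The ring double bond joins C3 to C9, with C6 attached at C3 and C4 attached at C9. The cyclobutyl group, a four-membered all-carbon ring, is attached to C9 through one of its ring carbons, and its own bonds are the same on both sides of the arrow.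

Two bonds break, C6-C1 and C4-O5, and both are single bonds of the ring. C6-C1 is a carbon-carbon bond and C4-O5 a carbon-oxygen bond. Each has a ring methylene carbon at one end, and the other ends are the carbonyl carbon C1 and the ester oxygen O5. With both bonds broken, C1 and its two oxygens leave the ring as one fragment. O5-C1 rises to a double bond, the exocyclic carbonyl stays as it is, and the fragment is carbon dioxide `O=C=O`. The carbons C6, C3, C9 and C4 remain as an open chain. C6-C3 rises to a double bond. C9-C4 rises to a double bond. C3-C9 drops to a single bond. The chain is the diene `[CH2:6]=[CH:3][C:9](=[CH2:4])C1CCC1`, with methylene ends at C6 and C4 and the cyclobutyl group still on C9. No hydrogen moves: C6 and C4 keep two each, and C3 keeps its one. Every bond that gains order already exists in the reactant, and none of the three structures carries a formal charge.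

A bond's progress is the share made of its change in Wiberg bond order from end to end of the path; the energies, electronic, in the gas phase, at B3LYP-D3(BJ)/def2-SVP, count from the minimum at the reactant end of the path. The step has a barrier of 40.8 kcal/mol and a reaction energy of +1.5 kcal/mol. The saddle point has C6-C1 at 1.78 Å (bond order 0.60) and C4-O5 at 2.18 Å (bond order 0.28). 54%: so far, on the mean, the two breaking bonds have come at the saddle point; over 409 steps of the class, computed alike, the median is 53%, and the middle eight tenths run from 50% to 56%: this step lies inside that span. Cut in two at their median reaction energy, -0.4 kcal/mol, these steps stand so: the half with the lower reaction energies has its saddle points at a median of 53%, the other half at 54%: within a point of each other: in this class the two halves do not part; this step is of the half with the higher reaction energies. Three classes computed alike, in the order of their median reaction energies, each with that median and with the median of how far the bonds have come at its saddle points: 166 steps of the kind a 1,3-dipolar cycloaddition of a nitrile ylide to an alkene: -61.9 kcal/mol, 23%; 415 steps of the kind a 1,3-dipolar cycloaddition of a nitrone to an alkene: -20.9 kcal/mol, 39%; this step's own class, 409 steps: -0.4 kcal/mol, 53%. Over the steps of this step's class the bond in C6-C1's place is the further along at the saddle point in 0 of every 100, the one in C4-O5's place in 100; in 0 the two are level or no call can be made; in this step C4-O5 is the further along. Eight of ten or more of the steps of this step's class keep within 3 points of its median; allow for as much on a next step of the class. At the more reliable ωB97M-V/def2-TZVP the median reaction energy for the 1,3-dipolar cycloaddition of a nitrile ylide to an alkene would be about -70 kcal/mol in place of -61.9 kcal/mol.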